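Groups first, as drawn. In `[CH-:5]=[NH2+:2]`, C5 carries one hydrogen and a double bond to N2, with a formal minus on C5 and a formal plus on N2, and N2 bears two hydrogens. In `CNC(C)[CH2:9]C`, C9 carries a methyl group, H9 and one further hydrogen, and its neighbour is the carbon bearing the methylamino group and a second methyl group.

The whole step: `[CH-:5]=[NH2+:2].CNC(C)[CH2:9]C>>CNC(C)[CH:9](C)[CH2:5][NH2:2]`. Reading the two sides against each other: C9-H9 breaks. C5-H9 forms. C9-C5 forms. C5-N2 drops to a single bond. So C5 ends up as a methylene carbon holding the amino group and joined to the old chain at C9. At the saddle point, three of the four named atoms form a ring, and a bond that changes lies outside it.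

The saddle point and the minima on both sides were optimised at B3LYP-D3(BJ)/def2-SVP, and every other level here is a single point on those geometries. Open questions for later me: what does each other level do to the barrier, in which direction, and by how much? And how high is the barrier at each one?

Convention for these notes: what follows is electronic energy at B3LYP-D3(BJ)/def2-SVP in the gas phase wherever nothing else is named, with each barrier counted from the separated molecules.

Now the shifts, taken one at a time.

In electronic energy in the gas phase, the change from B3LYP-D3(BJ)/def2-SVP to M06-2X/def2-TZVP//B3LYP-D3(BJ)/def2-SVP raises the barrier, counted from the separated molecules, by 8.0 kcal/mol.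

The other shift comes next.

In electronic energy in the gas phase, the change from B3LYP-D3(BJ)/def2-SVP to ωB97M-V/def2-TZVP//B3LYP-D3(BJ)/def2-SVP raises the barrier, counted from the separated molecules, by 9.8 kcal/mol.

Now for the height of the saddle point itself: keeping the structures of the saddle point and of the minima on both sides as B3LYP-D3(BJ)/def2-SVP gave them, the barrier in electronic energy above the separated molecules in the gas phase is 15.1 kcal/mol at B3LYP-D3(BJ)/def2-SVP, 23.1 kcal/mol at M06-2X/def2-TZVP and 24.9 kcal/mol at ωB97M-V/def2-TZVP.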